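The forecaster's first thought was that the nitro group should pull electron density strongly out of the double bond beside it. The reaction as drawn is `c1ccc([N+:5](=[CH2:1])[O-:8])cc1.C[C:9]([N+](=O)[O-])=[CH2:6]>>C[C@:9]1([N+](=O)[O-])[CH2:1][N:5](c2ccccc2)[O:8][CH2:6]1`. As drawn, from left to right, this step is a 1,3-dipolar cycloaddition of a nitrone to an alkene. Partner A is `[CH2:1]=[N+:5]([O-:8])c1ccccc1`, which bears C1, N5 and O8, and partner B is `[CH2:6]=[C:9](C)[N+](=O)[O-]`, which bears C6 and C9. In partner B, C9 carries the methyl and nitro groups, and C6 is a bare methylene end. In partner A, N5 bears the phenyl ring and links the two termini, C1 and O8. Two bonds form, C1-C9 and O8-C6, and a five-membered ring closes around N5. The drawing also shows C1-N5 and C9-C6 as double bonds, and each drops to a single bond in the product.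

The forecaster reasoned that partner B would be the electron-poor one, and that O8 would be the nucleophilic end of partner A. It reasoned that O8 would seek the electrophilic methylene C6. The forecaster expected a short O8-C6 contact at the transition state, with O8 attacking the end of a strongly polarised alkene. The forecaster also expected a long C1-C9 contact, with C9 loaded by its two substituents and by a build-up of negative charge. The forecaster reasoned that the partners should react readily, and that leaving the complex and twisting into alignment would push the barrier above its intrinsic value. The forecaster concluded that the transition state would be central.

Unless something else is named, an energy here is an electronic energy at ωB97M-V/def2-TZVP on geometries from B3LYP-D3(BJ)/def2-SVP in the gas phase and a barrier is counted from the complex of the two partners. The path has a single stage. For that path the calculation gives an 11.0 kcal/mol barrier above the complex of the two partners, in electronic energy at ωB97M-V/def2-TZVP//B3LYP-D3(BJ)/def2-SVP in the gas phase. The blind forecast of 16.0 kcal/mol for the barrier in electronic energy above the complex of the two partners at ωB97M-V/def2-TZVP//B3LYP-D3(BJ)/def2-SVP in the gas phase lies 5.0 kcal/mol over the calculated value.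

Turning to the geometry, the optimised structure has a C1-C9 distance of 2.27 Å at the transition state. The forecast of 2.45 Å for C1-C9 is 0.18 Å longer than the calculated value. The other forming bond shows an O8-C6 distance of 1.98 Å. The forecast of 1.95 Å for O8-C6 is 0.03 Å shorter than the calculated value and counts as a hit. The closed ring has a C1-C9 distance of 1.56 Å at the product end of the path and an O8-C6 distance of 1.43 Å, and the step as a whole comes to a -31.1 kcal/mol reaction energy between the minima at the two ends of the path, in electronic energy at ωB97M-V/def2-TZVP//B3LYP-D3(BJ)/def2-SVP in the gas phase.

What does it cost to bring the partners into this geometry? The electronic distortion energy of partner A at B3LYP-D3(BJ)/def2-SVP in the gas phase, 9.6 kcal/mol, and that of partner B, 9.7 kcal/mol, are about the same. Against that stands an electronic interaction energy of -20.5 kcal/mol between the two distorted partners at the transition state at B3LYP-D3(BJ)/def2-SVP in the gas phase. The frontier orbitals of the partners offer two pairings. The gap from the HOMO of partner A to the LUMO of partner B at B3LYP-D3(BJ)/def2-SVP, 3.6 eV, is smaller than the gap from the HOMO of partner B to the LUMO of partner A at B3LYP-D3(BJ)/def2-SVP, 6.5 eV.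

The electrons are the next question. By bond order is meant the Wiberg bond order in the IAO basis, by charge the IAO charge, at B3LYP-D3(BJ)/def2-SVP. Partner A has given up 0.10 e of charge at the transition state, and partner B has taken up 0.10 e of charge at the transition state. Within partner A, the path runs from O8 with a charge of -0.49 e at the reactant end of the path to O8 with a charge of -0.40 e at the transition state, and from C1 with a charge of -0.26 e at the reactant end of the path to C1 with a charge of -0.18 e at the transition state.

The bonds of the old framework appear at the saddle point as C1-N5 with a bond order of 1.40, C9-C6 with a bond order of 1.43 and N5-O8 with a bond order of 1.19. How far have the new bonds come at that point? C1-C9 stands at 31% of its change in bond order, and O8-C6 stands at 42% of its change in bond order. The two forming bonds have made 36% of their change in bond order on average, with a synchronicity of 0.85 at the transition state. The blind forecast that the transition state would be central does not hold: this is an early transition state.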